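What sits at the reacting atoms? The step as drawn is `C[C:9]1=[C:6](c2ccc(Cl)cc2)[CH2:1]S[CH2:8]1>>C[c:9]1[c:6](-c2ccc(Cl)cc2)[cH:1]s[cH:8]1.[H][H]`. C1 and C8 each carry one of the departing hydrogens, H1 and H8, and both are bonded to the ring sulfur. Beside C1 stands C6, which bears the chlorophenyl group; beside C8 stands C9, which bears the methyl group. C6 and C9 share the ring's one double bond. The step drawn here, read from left to right, is a loss of dihydrogen from a five-membered ring (a 1,4-elimination across the ring). Which bonds must change? H1-C1 and C8-H8 break, and H1-H8 forms; the ring that remains is a thiophene.

What should this cost? The forecaster reasoned that two strong bonds, H1-C1 and C8-H8, must be largely broken at the saddle point. It reasoned that only a partly formed H1-H8 and incipient stabilisation of the new ring would pay for that. The forecaster judged that neither the methyl group nor the chlorophenyl group was placed to help the moving hydrogens. The forecaster argued that replacing H1-C1 and C8-H8 by H1-H8 and one carbon-carbon pi bond should be costly in electronic energy. It expected the new thiophene ring to repay only part of that cost. It concluded that the step should be uphill.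

Before any number, its terms must be fixed. Unless something else is named, an energy here is an electronic energy at ωB97M-V/def2-TZVP on geometries from B3LYP-D3(BJ)/def2-SVP in the gas phase and a barrier is counted from the reactant at its lowest located minimum. How high is the saddle point? The calculation finds a barrier of 62.8 kcal/mol in electronic energy above the reactant at its lowest located minimum at ωB97M-V/def2-TZVP//B3LYP-D3(BJ)/def2-SVP in the gas phase. The blind forecast of 50.0 kcal/mol for the barrier in electronic energy above the reactant at its lowest located minimum at ωB97M-V/def2-TZVP//B3LYP-D3(BJ)/def2-SVP in the gas phase came out 12.8 kcal/mol too low.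

Does the figure depend on the starting point of the count? The end of the path offers a zero of its own, and from it comes a barrier of 62.8 kcal/mol in electronic energy above the minimum at the reactant end of the path at ωB97M-V/def2-TZVP//B3LYP-D3(BJ)/def2-SVP in the gas phase.

How much rests on the method? On the geometries optimised at B3LYP-D3(BJ)/def2-SVP, the saddle point's and those of the minima on both sides, the barrier in electronic energy above the reactant at its lowest located minimum in the gas phase comes to 59.4 kcal/mol at B3LYP-D3(BJ)/def2-SVP, 65.9 kcal/mol at B3LYP/6-31G(d), 63.5 kcal/mol at B3LYP-D3(BJ)/6-31G(d), 63.8 kcal/mol at M06-2X/def2-TZVP and 62.8 kcal/mol at ωB97M-V/def2-TZVP. Each shift needs its own reference, and the geometry's own level serves for all three. From B3LYP-D3(BJ)/def2-SVP to B3LYP/6-31G(d)//B3LYP-D3(BJ)/def2-SVP the barrier, counted from the reactant at its lowest located minimum, rises by 6.5 kcal/mol; both barriers are in electronic energy in the gas phase. The next comparison changes the basis set alone. From B3LYP-D3(BJ)/def2-SVP to B3LYP-D3(BJ)/6-31G(d)//B3LYP-D3(BJ)/def2-SVP the barrier, counted from the reactant at its lowest located minimum, rises by 4.1 kcal/mol; both barriers are in electronic energy in the gas phase. Another functional and another basis set come last. From B3LYP-D3(BJ)/def2-SVP to M06-2X/def2-TZVP//B3LYP-D3(BJ)/def2-SVP the barrier, counted from the reactant at its lowest located minimum, rises by 4.4 kcal/mol; both barriers are in electronic energy in the gas phase.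

Where does the step lead? The step shows a reaction energy that comes to 15.1 kcal/mol in electronic energy between the minima at the two ends of the path at ωB97M-V/def2-TZVP//B3LYP-D3(BJ)/def2-SVP in the gas phase. The path also shows a reaction energy that comes to 14.8 kcal/mol in electronic energy between the minima at the two ends of the path at B3LYP-D3(BJ)/def2-SVP in the gas phase. The two sides show a reaction energy that comes to 16.5 kcal/mol in electronic energy between the separate, relaxed molecules of the two sides at ωB97M-V/def2-TZVP//B3LYP-D3(BJ)/def2-SVP in the gas phase. The blind forecast of 10.0 kcal/mol for the reaction energy in electronic energy between the separate, relaxed molecules of the two sides at ωB97M-V/def2-TZVP//B3LYP-D3(BJ)/def2-SVP in the gas phase came out 6.5 kcal/mol too low.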